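We write the step on the board, `Fc1cc(F)cc([C:1]#[N+:2][CH2-:8])c1.C1CC[C:3](=[O:4])C1>>Fc1cc(F)cc([C:1]2=[N:2][CH2:8][O:4][C:3]23CCCC3)c1`, and we start from the frontier orbitals of the two molecules: partner A is `[CH2-:8][N+:2]#[C:1]c1cc(F)cc(F)c1`, which bears C1, N2 and C8, and partner B is `[O:4]=[C:3]1CCCC1`, which bears C3 and O4. Partner A brings the HOMO of partner A at -5.8 eV at B3LYP-D3(BJ)/def2-SVP and the LUMO of partner A at -1.9 eV at B3LYP-D3(BJ)/def2-SVP. Partner B brings the HOMO of partner B at -6.6 eV at B3LYP-D3(BJ)/def2-SVP and the LUMO of partner B at -0.6 eV at B3LYP-D3(BJ)/def2-SVP. Which filled orbital sits nearest to which empty one across the pair? The gap from the HOMO of partner B to the LUMO of partner A at B3LYP-D3(BJ)/def2-SVP, 4.7 eV, is smaller than the gap from the HOMO of partner A to the LUMO of partner B at B3LYP-D3(BJ)/def2-SVP, 5.2 eV.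

As drawn, from left to right, this step is a 1,3-dipolar cycloaddition of a nitrile ylide to a carbonyl group.

Now we read the drawing atom by atom. C1 carries the phenyl ring with its two fluorine atoms, N2 stands in the middle of the chain, and C8 is the methylene end. C3 is the carbonyl carbon in the five-membered ring of partner B, and O4 is its oxygen. Two bonds have to form, C1-C3 and C8-O4, while C1-N2 drops from a triple to a double bond and C3-O4 drops to a single bond. Every atom of both partners stays in the product, which has two five-membered rings sharing one atom. C3 becomes that shared atom.

How long are the two new bonds at the saddle point? How far has each come? Which way does charge run between the partners? How high is the climb, and where does the step end?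

We begin with a word on terms: by bond order is meant the Wiberg bond order in the IAO basis, by charge the IAO charge, at B3LYP-D3(BJ)/def2-SVP. The optimised saddle point has a single imaginary frequency of 355i cm-1 and 2.15 Å for C1-C3 and 2.23 Å for C8-O4 at the transition state. For comparison, the path finishes with C1-C3 at 1.53 Å at the product end of the path and C8-O4 at 1.42 Å. On to the bond orders: the bond order of C1-C3 at the transition state, 0.36, is larger than that of C8-O4, 0.22. C1-C3 has made 38% of its change in bond order at the transition state, and C8-O4 has made 23% of its change in bond order. The two forming bonds have made 30% of their change in bond order on average, and the saddle point is early.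

What of C3-O4 and C8-N2 at this point? We find a C3-O4 bond order of 1.57 at the transition state and a C8-N2 bond order of 1.55. And the charge? Partner A has given up 0.23 e of charge at the transition state, and partner B has taken up 0.23 e of charge at the transition state.

Now for the energies. The setting, unless another is named: free energy (harmonic, 1 M), ωB97X-D/def2-TZVP//B3LYP-D3(BJ)/def2-SVP, the gas phase, with a barrier measured from the complex of the two partners. The path has a single stage. The calculation gives the climb as a 17.4 kcal/mol barrier at ωB97X-D/def2-TZVP//B3LYP-D3(BJ)/def2-SVP in the gas phase, in free energy (harmonic, 1 M), above the complex of the two partners. Where does the step end? Our computed endpoint comes with a reaction energy of -38.3 kcal/mol at ωB97X-D/def2-TZVP//B3LYP-D3(BJ)/def2-SVP in the gas phase, in free energy (harmonic, 1 M), between the minima at the two ends of the path.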